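`C[SiH:8](C)[O:5]/[CH:7]=[CH:4]\[CH:6]=[N:9]\c1ccncc1`

Structures first, for future me: Si8 carries two methyl groups and a hydrogen, and it is bonded to O5, the oxygen at one end of a five-atom chain. At the other end of that chain stands N9, an imine nitrogen carrying a pyridine ring through the ring carbon opposite the ring nitrogen. The step as drawn: `C[SiH:8](C)[O:5]/[CH:7]=[CH:4]\[CH:6]=[N:9]\c1ccncc1>>C[SiH:8](C)[N:9](c1ccncc1)/[CH:6]=[CH:4]\[CH:7]=[O:5]`. The step drawn here, read from left to right, is a 1,5-shift of a silyl group from oxygen to nitrogen. The left side, `C[SiH:8](C)[O:5]/[CH:7]=[CH:4]\[CH:6]=[N:9]\c1ccncc1`, is a silyl enol ether and an imine in one molecule: the open chain runs O5, C7, C4, C6, N9, with double bonds drawn at C4-C7 and N9-C6. The right side, `C[SiH:8](C)[N:9](/[CH:6]=[CH:4]\[CH:7]=[O:5])c1ccncc1`, is an aldehyde and a silyl-bearing enamine in one molecule, with the aldehyde carbon at C7 and the enamine nitrogen at N9. N9-Si8 is the new bond on the product side, and O5-Si8 is gone. Along the chain, N9-C6 drops to a single bond and C6-C4 rises to a double bond. C4-C7 drops to a single bond and C7-O5 rises to a double bond. O5 ends as a terminal carbonyl oxygen, and N9 as a nitrogen with three single bonds. The geometries, the harmonic frequencies and the energies all come from one level, B3LYP-D3(BJ)/def2-SVP in the gas phase; for both reaction energies the reactant side's energy is taken off the product side's: a difference between the reactant and the product, each at its lowest located minimum; the class is one in which one molecule becomes another. The electronic reaction energy of this step, 2.7 kcal/mol, becomes 3.2 kcal/mol with zero-point energy: the correction amounts to +0.5 kcal/mol. Zero-point energy is what vibrations hold even at absolute zero; as many molecules leave as entered, and what changes is how stiff the vibrations are. Over 14,077 computed steps of every class in which one molecule becomes another (up to 26 non-hydrogen atoms), the middle one of the corrections is 0.0 kcal/mol; four in five stay between -0.9 kcal/mol and +1.8 kcal/mol; so a step of no known class is estimated by its electronic reaction energy unchanged, with 1.8 kcal/mol as the margin. The 66 steps counted for this class have their median correction at +0.7 kcal/mol, and four in five of the corrections lie between +0.3 kcal/mol and +1.0 kcal/mol; this step lies inside that range. The finer rule puts the reaction energy with zero-point energy of a further step of the class at its electronic reaction energy plus 0.7 kcal/mol, margin 0.4 kcal/mol (how far that range reaches from its median); the margins told here describe the correction's spread, not the reaction energy's accuracy. This step by the coarser rule: 2.7 kcal/mol unchanged, against 3.2 kcal/mol from the calculation, a gap of 0.5 kcal/mol, inside that rule's margin of 1.8 kcal/mol. Worked with the class's median, 2.7 kcal/mol plus 0.7 kcal/mol comes to 3.4 kcal/mol, 0.2 kcal/mol from the computed 3.2 kcal/mol, inside the class's margin of 0.4 kcal/mol; on this step the class's rule is the closer of the two.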